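`CC(C)O/[CH:9]=[CH:3]/[CH2:1][B:7](Cl)Cl>>CC(C)O[C@@H:9]([CH:3]=[CH2:1])[B:7](Cl)Cl`

`N#CC/[CH:9]=[CH:3]/[CH2:1][B:7](Cl)Cl>>N#CC[C@H:9]([CH:3]=[CH2:1])[B:7](Cl)Cl`

The pair shown is made of two reactions of a single class: each time, from left to right as drawn, a 1,3-borotropic shift of an allylboron compound.

The isopropoxy member has an isopropoxy group on C9 where the cyanomethyl member has a cyanomethyl group, and that is the one change between the two structures. On the left-hand side of each reaction stands an open-chain allylboron compound: B7 carries two chlorines and is bonded to the methylene carbon C1, C1 is joined to C3, and C3 and C9 share a trans double bond, with C9 bearing a hydrogen and the varied group. On the right-hand side stands its isomer: B7 is bonded to C9, C3 and C1 make up a terminal vinyl unit, and C9 is a stereocentre. In both members the B7-C9 bond forms and the B7-C1 bond breaks. C3-C9 drops to a single bond, and C1-C3 rises to a double bond. The varied group sits directly on C9, an atom whose bonds change, on both sides: on the left as a substituent of the double bond, on the right sharing C9 with B7. In the isopropoxy member, oxygen is the atom bonded to C9, with the isopropyl carbons beyond it. In the cyanomethyl member, a methylene carbon is bonded to C9, and the cyano group stands on that methylene.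

Lower means more negative or less positive, and a lower member is named only where the two differ by more than 1.0 kcal/mol; the structures of reactants and products were optimised once, at B3LYP-D3(BJ)/def2-SVP, and their harmonic frequencies come from that level too; both reaction energies are defined alike: the difference between the reactant and the product, each at its lowest located minimum, with the left-hand side subtracted; the four reaction energies are computed at B3LYP-D3(BJ)/def2-SVP for the gas phase; in the zero-point-corrected energy each molecule's electronic energy is raised by the zero-point energy of its harmonic vibrations.

The isopropoxy member has a reaction energy of 10.1 kcal/mol in electronic energy, the cyanomethyl member one of 1.7 kcal/mol; the difference comes to 8.4 kcal/mol, and the lower value belongs to the cyanomethyl member.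

In the zero-point-corrected energy, 9.3 kcal/mol is computed as the reaction energy of the isopropoxy member, 1.9 kcal/mol as that of the cyanomethyl member: a difference of 7.4 kcal/mol, and the cyanomethyl member lies lower.

Subtracting the isopropoxy member's reaction energy from the cyanomethyl member's gives the energy of a formal exchange: the cyanomethyl member's reaction forwards, the isopropoxy member's backwards.

As the kind of energy changes, the isopropoxy member's reaction energy shifts by -0.8 kcal/mol, the cyanomethyl member's by +0.2 kcal/mol; with its sign, the difference is -8.4 kcal/mol before and -7.4 kcal/mol after the change, 1.0 kcal/mol apart.

From 93 reactions of this class 128 pairs were formed and counted: a pair's difference changes by a median of 0.4 kcal/mol, against 0.2 kcal/mol for a reaction energy alone, both as sizes; in eight pairs out of ten the change is 0.5 kcal/mol or less; of 103 pairs with a lower member in electronic energy, that member is still the lower in the zero-point-corrected energy in 102, the other one in none, and the call is too close in 1; this pair was itself counted for the class.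

Looking ahead to the next pair of this class, take the difference in the zero-point-corrected energy to be its value in electronic energy: within 0.5 kcal/mol of that value eight times out of ten; of the 103 ranked pairs the ranking survives in 102; in this class one reaction energy alone shifts no more than a difference changes: 0.2 kcal/mol against 0.4 kcal/mol in the median; what is measured is the change of the kind of energy, not the error of the harmonic treatment.

In this pair the difference changes by 1.0 kcal/mol, outside the rule's 0.5 kcal/mol; and the cyanomethyl member keeps the lower reaction energy from electronic energy to the zero-point-corrected energy.

How often such an estimate holds was counted on some computed cases of the class; for further cases it may hold less often.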